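`C/[C:3](N)=[C:7](N)\[C:5](C)=[C:4](/C)O`

I start with what the drawing shows. Four carbons stand in a row: C3, C7, C5, C4. C3 carries a methyl group and an amino group. C7 carries an amino group. C5 carries a methyl group. C4 carries a methyl group and a hydroxyl group. So every carbon of the chain bears something. The two end carbons, C3 and C4, carry two groups each, and the two inner carbons, C7 and C5, carry one each. The chain has two double bonds, C7-C3 and C4-C5, with the single bond C7-C5 between them.

The reaction as drawn is `C/[C:3](N)=[C:7](N)\[C:5](C)=[C:4](/C)O>>C[C:3]1(N)[C:7](N)=[C:5](C)[C:4]1(C)O`.

Now I compare the two sides. On the left, C3 and C4 are not bonded. On the right they are. C4-C3 is the new bond, and it closes a ring of four atoms: C3, C7, C5 and C4. C7-C3 drops to a single bond. C4-C5 drops to a single bond. C7-C5 rises to a double bond. One bond forms and none breaks. Every group stays on its carbon, and no hydrogen moves. In the product, C3 and C4 each carry four single bonds.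

What would one expect from these structures? The forecaster reasoned that this closure would be an electrocyclic reaction of a diene. It reasoned that nothing would be transferred and no bond would break, so the path should pass a single transition state in one stage. The forecaster thought that groups on every chain carbon would twist the reacting form out of full conjugation, and that this would ease the closure somewhat. It thought that the amino and hydroxyl groups on the ends would do little to lower the barrier. The forecaster expected a barrier somewhat below that of a diene without such groups. The forecaster reasoned that closing the ring would cost energy. The forecaster concluded that the transition state should resemble the product and come late, with the two ends already close.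

Now I walk the path from the reactant end. I need a convention for the energies. Energies are given in electronic energy at B3LYP-D3(BJ)/def2-SVP in the gas phase, unless something else is named, and a barrier is counted from the minimum at the reactant end of the path. I need one for the bonds too. By bond order is meant the Wiberg bond order in the IAO basis, by charge the IAO charge.

The distance to watch is the gap between the two chain ends. I stop on the climb and look at that gap. At 50% of the stretch of the path in which the bonds change the electronic energy at B3LYP-D3(BJ)/def2-SVP in the gas phase is 30.4 kcal/mol above the minimum at the reactant end of the path, with C4-C3 at 2.30 Å (bond order 0.33).

Where does the top of the climb lie? The transition state comes at 55% of the stretch of the path in which the bonds change.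

How high is that top? The climb comes out as a 30.7 kcal/mol barrier in electronic energy above the minimum at the reactant end of the path at B3LYP-D3(BJ)/def2-SVP in the gas phase. Beside it stands a 33.2 kcal/mol barrier in electronic energy above the minimum at the reactant end of the path at ωB97M-V/def2-TZVP//B3LYP-D3(BJ)/def2-SVP in the gas phase.

The blind forecast of 35.0 kcal/mol for the barrier in electronic energy above the minimum at the reactant end of the path at B3LYP-D3(BJ)/def2-SVP in the gas phase lies 4.3 kcal/mol over the calculated value.

As for where the saddle point stands, the blind forecast that the transition state would be late does not hold: judged by how far the bond changes have come, the transition state is central.

What of the path as a whole? The forecast that the path would run in one stage holds: along the path the bonds change in one stage.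

I turn back to the new bond. Where does it pass its midpoint? C4-C3 is half changed at 61% of the stretch of the path in which the bonds change.

I go one stop past the saddle point and look at the same gap again. At 76% of the stretch of the path in which the bonds change the electronic energy at B3LYP-D3(BJ)/def2-SVP in the gas phase is 25.2 kcal/mol above the minimum at the reactant end of the path, with C4-C3 at 1.91 Å (bond order 0.66).

The point at 76% of that stretch is not the path's end: its energy stands 16.8 kcal/mol above the minimum at the product end of the path. For the whole step, the calculation gives a reaction energy in electronic energy between the minima at the two ends of the path at B3LYP-D3(BJ)/def2-SVP in the gas phase that comes to 8.4 kcal/mol.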